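A: On seeing `C[CH:9](C)[CH2:5][CH2:7][CH:3]=O` go to `C[CH:9](C)[CH:3]=O` and `[CH2:7]=[CH2:5]`, the forecaster pictured a square of the four chain carbons C9, C5, C7 and C3. It reasoned that a four-centre exchange of this kind should be of the orbital-symmetry-forbidden type.

B: Read me the bonds as drawn, so that I can follow.

A: C9-C5 breaks. C7-C3 breaks. C9-C3 forms, which puts the aldehyde carbon directly on the isopropyl carbon. C5 and C7 leave as ethylene, so C5-C7 rises to a double bond.

B: And what did the forecaster make of the height of the climb?

A: The forecaster argued that the forming and breaking bonds could not all overlap constructively at once, so it expected a very high barrier with radical character at the saddle point. It thought the carbonyl group on C3 might take up some electron density and weaken C7-C3. It also thought the two methyl groups on C9 should steady partial radical character there. To the forecaster these effects would take only a small amount off the barrier.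

B: What about the geometry?

A: The forecaster pictured a roughly symmetric arrangement, and it expected a central transition state. It expected C7-C3 to be stretched clearly beyond a normal single bond. It guessed that C9-C3 would be slightly longer still, since it reasoned that a tertiary carbon would be attacking a carbonyl carbon.

B: Then to the optimised structure. Where does the new bond stand?

A: The saddle point has the reacting atoms in a ring of four, and it shows C9-C3 at 2.05 Å at the transition state. On that distance, the forecast of 2.20 Å for C9-C3 came out 0.15 Å too long, which counts as a hit. For reference, the isobutyraldehyde product has C9-C3 at 1.52 Å at the product end of the path.

B: And the bond from the aldehyde carbon to the chain?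

A: It starts with C7-C3 at 1.51 Å at the reactant end of the path, and at the saddle point one finds C7-C3 at 1.72 Å at the transition state. The forecast of 2.12 Å for C7-C3 came out 0.40 Å too long.

B: That leaves the bond at the isopropyl end.

A: It begins with C9-C5 at 1.54 Å at the reactant end of the path. Set against its partner in the ring, C9-C5 at the transition state, 2.45 Å, is longer than C7-C3, 1.72 Å.

B: Lengths are one measure. How far has each bond come in bond order?

A: A word on definitions: bond orders are Wiberg bond orders in the IAO basis and charges are IAO charges, at B3LYP-D3(BJ)/def2-SVP. By that measure C9-C5 stands at 77% of its change in bond order at the transition state, and C7-C3 stands at 37% of its change in bond order. For the new bond, C9-C3 stands at 48% of its change in bond order. In both lengths and bond orders, the arrangement is less symmetric than the forecaster pictured.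

B: Does the future ethylene unit show anything yet?

A: The calculation finds a bond order of 1.26 for C5-C7.

B: And the sequence of the two cleavages?

A: Along the path C9-C5 changes before C7-C3, and the path runs in one stage. The spread among the bonds is expressed as a synchronicity of 0.79 at the transition state.

B: Where on the path does the saddle point lie, then?

A: On average the three forming and breaking bonds stand at 54% of their change in bond order at the transition state. As to position, the blind forecast that the transition state would be central holds: the transition state is central.

B: Do the charges move on the two carbons that become joined?

A: C9 carries -0.08 e on C9 at the reactant end of the path and then -0.13 e on C9 at the transition state. C3 carries 0.27 e on C3 at the reactant end of the path and then 0.21 e on C3 at the transition state.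

B: Now the energies. From where are they counted?

A: The convention: barriers are counted from the minimum at the reactant end of the path; unless something else is named they are given in electronic energy, in the gas phase, at ωB97M-V/def2-TZVP//B3LYP-D3(BJ)/def2-SVP. Across the whole step the calculation yields a reaction energy in electronic energy between the minima at the two ends of the path at ωB97M-V/def2-TZVP//B3LYP-D3(BJ)/def2-SVP in the gas phase that comes to 22.4 kcal/mol.

B: How high is the saddle point, and does the functional matter?

A: With the functional used for the geometry one obtains a barrier of 94.0 kcal/mol in electronic energy above the minimum at the reactant end of the path at B3LYP-D3(BJ)/def2-SVP in the gas phase. A second functional returns a barrier of 94.7 kcal/mol in electronic energy above the minimum at the reactant end of the path at M06-2X/def2-TZVP//B3LYP-D3(BJ)/def2-SVP in the gas phase. The reference value is a barrier of 96.5 kcal/mol in electronic energy above the minimum at the reactant end of the path at ωB97M-V/def2-TZVP//B3LYP-D3(BJ)/def2-SVP in the gas phase.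

B: And against that value?

A: The blind forecast of 82.0 kcal/mol for the barrier in electronic energy above the minimum at the reactant end of the path at ωB97M-V/def2-TZVP//B3LYP-D3(BJ)/def2-SVP in the gas phase came out 14.5 kcal/mol too low.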